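In the step `CC[S-:1].N#CCC[S:3][S:9]CCC#N>>CC[S:1][S:3]CCC#N.N#CCC[S-:9]`, which bonds change, what does the transition state look like, and how high is the barrier?

The answer opens with the frontier orbitals, and partner A is `CC[S-:1]`, which bears S1, and partner B is `N#CCC[S:3][S:9]CCC#N`, which bears S3 and S9. The calculation places the HOMO of partner A at -5.0 eV at B3LYP-D3(BJ)/ma-def2-SVP (with p functions on hydrogen), beside the HOMO of partner B at -7.0 eV at B3LYP-D3(BJ)/ma-def2-SVP (with p functions on hydrogen). The empty orbitals come next, with the LUMO of partner A at 0.6 eV at B3LYP-D3(BJ)/ma-def2-SVP (with p functions on hydrogen) and the LUMO of partner B at -1.2 eV at B3LYP-D3(BJ)/ma-def2-SVP (with p functions on hydrogen). Which pairing of a filled orbital on one partner with an empty orbital on the other has the narrower gap? The gap from the HOMO of partner B to the LUMO of partner A at B3LYP-D3(BJ)/ma-def2-SVP (with p functions on hydrogen), 7.5 eV, is larger than the gap from the HOMO of partner A to the LUMO of partner B at B3LYP-D3(BJ)/ma-def2-SVP (with p functions on hydrogen), 3.8 eV.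

The step drawn here, read from left to right, is a thiol-disulfide exchange, in which a thiolate attacks one sulfur of a disulfide and the other sulfur leaves as a thiolate. This calculation treats one thiolate anion and one disulfide in a continuum model of the solvent, with no explicit solvent molecule and with no thiol or added base.

Now the structures. S1 bears an ethyl group and the negative formal charge. S3 and S9 are bonded to each other, and each bears a chain of two methylene groups ending in a cyano group. As drawn, the two halves of partner B are identical. On the product side S1 is bonded to S3, and S9 bears the negative formal charge. One bond forms, S1-S3, and one breaks, S3-S9.

As reference points for these two bonds, the path has S3-S9 at 2.09 Å at the reactant end of the path and S1-S3 at 2.09 Å at the product end of the path. How long are they at the transition state? The saddle point shows lengths of 2.63 Å for S1-S3 and 2.38 Å for S3-S9 at the transition state. How do the three sulfurs line up there? The optimised structure has an angle S1-S3-S9 of 178° at the transition state, and the saddle point is marked by a single imaginary frequency of 126i cm-1.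

Bond orders are Wiberg bond orders in the IAO basis, at B3LYP-D3(BJ)/ma-def2-SVP (with p functions on hydrogen). How far has each bond come? The computed structure carries an S1-S3 bond order of 0.38 at the transition state and an S3-S9 bond order of 0.60. In terms of progress, S1-S3 has covered 37% of the way to its product bond order, and S3-S9 has covered 40% of the way to its product bond order. Where between reactant and product does the saddle point lie? This is an early transition state, and on average the two forming and breaking bonds stand at 38% of their change in bond order at the transition state.

The energies remain. Here the level is ωB97M-V/def2-TZVP//B3LYP-D3(BJ)/ma-def2-SVP (with p functions on hydrogen) in a conductor-like polarizable continuum model of water, energies are told in electronic energy with zero-point energy and a barrier is measured from the complex of the two partners, save where something else is named; the geometries were optimised in that medium too. What does it cost to bend each partner into shape? The electronic distortion energy of partner A at B3LYP-D3(BJ)/ma-def2-SVP (with p functions on hydrogen) in a conductor-like polarizable continuum model of water, 0.1 kcal/mol, is smaller than that of partner B, 12.0 kcal/mol. What do the two partners regain from each other at that geometry? Between them the calculation finds an electronic interaction energy of -14.0 kcal/mol between the two distorted partners at the transition state at B3LYP-D3(BJ)/ma-def2-SVP (with p functions on hydrogen) in a conductor-like polarizable continuum model of water.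

How high is the barrier? The calculation gives a barrier of 8.2 kcal/mol at ωB97M-V/def2-TZVP//B3LYP-D3(BJ)/ma-def2-SVP (with p functions on hydrogen) in a conductor-like polarizable continuum model of water, in electronic energy with zero-point energy, above the complex of the two partners. Where does the step end? It ends with a reaction energy of -4.6 kcal/mol at ωB97M-V/def2-TZVP//B3LYP-D3(BJ)/ma-def2-SVP (with p functions on hydrogen) in a conductor-like polarizable continuum model of water, in electronic energy with zero-point energy, between the minima at the two ends of the path.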